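Take `C[CH2:5][CH2:8][N:7]=[O:6]>>C[CH2:5][N+:7]([O-:6])=[CH2:8]` and ask which bonds have to be made and broken among C5, C8, N7 and O6. This step is classed by the bonds that change in it: a carbon-nitrogen bond forms, a carbon-carbon bond breaks, a carbon-nitrogen single bond becomes a double bond and a nitrogen-oxygen double bond becomes a single bond; the other members are steps that start from one molecule, taken from a public data set and computed anew, that share this pattern. The sorting looks at the changing bonds and at which of them share an atom, at nothing beyond in the molecule; the members hold up to 8 non-hydrogen atoms.

What is the reactant? It is a nitroso compound, a straight chain of three carbons with the nitroso group at one end: a methyl group sits on C5, C5 is joined to C8, and C8 is joined to N7, which carries O6 through a double bond. What sits at the reacting atoms? C5 and C8 are both methylene carbons with two hydrogens each, N7 has two neighbours, C8 and O6, and neither N7 nor O6 bears a formal charge. Between which atoms do the changes run? C5-N7 forms and C8-C5 breaks, so N7 is the new partner of C5 in place of C8. C8-N7 rises to a double bond, and N7-O6 drops to a single bond. What is new in the product? It is a nitrone: N7 bears a formal positive charge and three neighbours, O6 a formal negative charge, C8 is a terminal methylene carbon, and C5 with its methyl group is an ethyl group on N7. And at the saddle point? Three of the four labelled atoms form a ring there, and the other labelled atom lies outside it.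

Both barriers count from the minimum at the reactant end of the path, at B3LYP-D3(BJ)/def2-SVP in the gas phase, with geometries and harmonic frequencies of that level; in this class one molecule passes through the saddle point. Vibrations keep half a quantum each even at absolute zero: the zero-point energy; its change on the way to the saddle point goes into the barrier. For this step the calculation gives 55.8 kcal/mol in electronic energy and 53.4 kcal/mol with zero-point energy: its correction is -2.4 kcal/mol. 31 of this class's steps give a median correction of -1.7 kcal/mol; their middle four fifths span -2.4 kcal/mol to -1.0 kcal/mol; the step told here lies at the lower end of that range. A margin of 0.7 kcal/mol around the electronic barrier less 1.7 kcal/mol took in at least four in five of these steps: keep it for a further step. For this step the median correction gives 54.1 kcal/mol, the computed barrier 53.4 kcal/mol: a gap of 0.7 kcal/mol, inside the margin.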